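The bonds at stake carry their atom labels in the drawn step `CCOC(C)(C)[C:8]#[CH:5].C[S:2][OH:7]>>CCOC(C)(C)/[CH:8]=[CH:5]/[S@@:2](C)=[O:7]`: C8-H7 and C5-S2 form, and O7-H7 breaks. As drawn, from left to right, this step is a syn addition of a sulfenic acid to an alkyne over five centres, giving the vinyl sulfoxide. The alkyne `[CH:5]#[C:8]C(C)(C)OCC` is terminal: C5 bears one hydrogen, and C8 bears a quaternary carbon carrying two methyl groups and an ethoxy group. The sulfenic acid `C[S:2][OH:7]` has a methyl group on S2, and S2 is singly bonded to O7, which bears H7. Both new bonds end on the alkyne carbons: S2 attaches to the terminal carbon C5, and H7 passes from O7 to the internal carbon C8. C8-C5 is drawn triple in the alkyne and double in the product. In the product `CCOC(C)(C)/[CH:8]=[CH:5]/[S@@:2](C)=[O:7]`, C5 bears S2 and its hydrogen, C8 bears the former H7 and the quaternary carbon, and S2 bears the methyl group, C5 and a doubly bonded O7. Counted from the separated molecules: electronic energies, gas phase, geometries from B3LYP-D3(BJ)/def2-SVP throughout. The barrier of this step: 13.8 kcal/mol at M06-2X/def2-TZVP; 13.0 kcal/mol at ωB97M-V/def2-TZVP; the move, -0.8 kcal/mol. For that change the class's median is -0.6 kcal/mol over 338 steps computed alike; eight of ten lie between -1.1 kcal/mol and -0.3 kcal/mol; this step lies inside that span. Take the barrier at M06-2X/def2-TZVP of a next step computed alike and add the median of its class; the barrier at ωB97M-V/def2-TZVP should lie within 0.5 kcal/mol of that: for eight of ten or more of the counted steps the allowance was enough. If nothing is added, this step's barrier at M06-2X/def2-TZVP is 0.8 kcal/mol off the one at ωB97M-V/def2-TZVP; once the median is added the distance is 0.2 kcal/mol (the sum: 13.2 kcal/mol): within the allowance. This step is one of the 338 steps counted.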